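The drawn structures come first: `c1(ccn(c(=O)[nH]1)[C@@H]1O[C@@H]([C@H]([C@H]1CC=C)[OH:8])CO)=O.[C:9](C)([n+:3]1ccc(cc1)N(C)C)=O.CC(C([O-:4])=O)C>>n1(c(=O)[nH]c(cc1)=O)[C@H]1[C@@H]([C@H]([O:8][C:9](=O)C)[C@@H](CO)O1)CC=C.[OH:4]C(C(C)C)=O.c1c(N(C)C)cc[n:3]c1`. The substrate carries a hydroxyl group, O8 with H8, on a ring that also bears an allyl group. The acetyl dimethylaminopyridinium holds its acetyl carbon C9 on the ring nitrogen N3, and N3 bears the formal positive charge. The isobutyrate bears the formal negative charge on O4. Between the two sides O8-C9 forms and H8-O4 forms, while C9-N3 breaks and O8-H8 breaks.

The change drawn is an acyl transfer from an acyl pyridinium ion to an alcohol, with a carboxylate taking the proton.

How high should the barrier be? The forecaster had the structures, the bonds that change, the method and what was asked, and no number. The forecaster reasoned that a hydroxyl group would be a poor nucleophile. It reasoned that the carboxylate would raise that nucleophilicity as the proton moved, and that the cationic ring nitrogen would make the acetyl carbon highly electrophilic. The forecaster expected the electrostatic attraction between carboxylate and ring to be lost only in part, since the carboxylate would stay close. The forecaster expected a small penalty from the secondary position beside the allyl-bearing ring carbon. The forecaster inferred a single figure for the barrier from these points.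

How far should C9-N3 and O8-H8 stretch at the transition state? The forecaster pictured C9 there as pyramidal and close to a tetrahedral adduct. It reasoned that the bond to the ring nitrogen would be weak and the pyridine a good leaving group, so that C9-N3 would be clearly stretched. The forecaster argued that the carboxylate would be a stronger base than the step needed. It argued that the new carbon-oxygen bond would demand alkoxide character, so that O8-H8 should be clearly stretched too.

Now the calculation. Both energies and geometries rest on a neural network potential named OrbMol v2. The potential approximates ωB97M-V with def2-TZVPD. A small network taught on like steps at the potential's target DFT level adjusted the electronic energies and left the geometries unchanged. Counting starts at the minimum at the start of the path, in gas-phase electronic energy; at the start of the path the molecules lie together as one complex.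

What is the height of the barrier? The computed step has an activation barrier of 7.7 kcal/mol. The blind guess of 11.0 kcal/mol for the barrier came out 3.3 kcal/mol too high. Over the step as a whole the calculation records an energy change of -17.2 kcal/mol from one end of the path to the other, where the products remain together as one complex. The start is one located arrangement of the partners, in one conformer, which need not be the lowest.

What do the bonds that form look like? The Wiberg bond orders stem from GFN2-xTB. The optimised structures have O8-C9 at 2.02 Å at the transition state and an O8-C9 distance of 1.35 Å at the product end. For the proton's new partner O4 they have an H8-O4 distance of 1.16 Å in the transition structure and an H8-O4 distance of 0.99 Å at the end of the path. In the terms just named, the same bonds carry a bond order of 0.30 for O8-C9 in the transition structure and a bond order of 0.49 for H8-O4.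

How far has C9-N3 stretched? The computed geometries carry a C9-N3 distance of 1.44 Å in the path's first minimum and a C9-N3 distance of 1.50 Å in the transition structure. The forecast of 1.80 Å for C9-N3 came out 0.30 Å too long. Beside that distance stands a bond order of 0.88 for C9-N3.

One question remains, and it concerns O8-H8. The saddle point carries a bond order of 0.34 for O8-H8. The calculation places an O8-H8 distance of 1.00 Å in the path's first minimum beside O8-H8 of length 1.26 Å in the transition structure. The forecast of 1.20 Å for O8-H8 ended up 0.06 Å too short. Zero-point energy is not part of the electronic energies, and a hydrogen moves in this step. Not drawn is a hydrogen bond at the end, from the former H8 to N3. A hydrogen bond that is not drawn joins a hydroxyl hydrogen that stays on its atom to a carbonyl oxygen (one bond from C9) at all three points. At the end of this path the pyridine has left the carbon; a shallow tetrahedral adduct on the way is not ruled out at the reference level.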